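`F[C:3]([CH:8]=[CH2:4])=[CH2:6].Brc1ccc(C[CH:7]=[O:1])cc1`

Question: what is "the barrier" of the step below, and which numbers can stand for it?

The ring of atoms in which the bonds change runs C4, C8, C3, C6, O1, C7 and back to C4, a ring of six atoms, in the reaction `F[C:3]([CH:8]=[CH2:4])=[CH2:6].Brc1ccc(C[CH:7]=[O:1])cc1>>F[C:3]1=[CH:8][CH2:4][C@H:7](Cc2ccc(Br)cc2)[O:1][CH2:6]1`. As drawn, from left to right, this step is a hetero-Diels-Alder reaction of a diene with a heterodienophile. Four of these atoms come from `[CH2:4]=[CH:8][C:3](=[CH2:6])F`, and C7 and O1 are the carbonyl carbon and oxygen of `[O:1]=[CH:7]Cc1ccc(Br)cc1`. Two bonds form, C4-C7 and C6-O1. C7-O1 drops to a single bond, C4-C8 drops to a single bond, C3-C6 drops to a single bond, and C8-C3 rises to a double bond. The transition state of this ring is exo.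

How high does that saddle point stand above the starting molecules? How far does the figure move when the kind of energy changes, and how far when the level of theory changes? What follows is electronic energy at ωB97M-V/def2-TZVP on geometries from B3LYP-D3(BJ)/def2-SVP in the gas phase, with each barrier counted from the separated molecules, wherever nothing else is named. On that footing the step has a barrier of 27.8 kcal/mol in electronic energy above the separated molecules at ωB97M-V/def2-TZVP//B3LYP-D3(BJ)/def2-SVP in the gas phase.

The kinds of energy come next, beginning from this bare electronic energy. Zero-point energy is the first addition, and the step then has a barrier of 29.9 kcal/mol in electronic energy with zero-point energy above the separated molecules at ωB97M-V/def2-TZVP//B3LYP-D3(BJ)/def2-SVP in the gas phase. Enthalpy is the next kind. The enthalpy of activation is the enthalpy of the transition state minus that of the reactants, and it holds the electronic energy difference along with the vibrational, thermal and pressure-volume terms. For this step the calculation finds a barrier of 28.9 kcal/mol in enthalpy above the separated molecules at ωB97M-V/def2-TZVP//B3LYP-D3(BJ)/def2-SVP in the gas phase. Free energy comes next, and its harmonic treatment yields a barrier of 43.7 kcal/mol in free energy (harmonic, 1 atm) above the separated molecules at ωB97M-V/def2-TZVP//B3LYP-D3(BJ)/def2-SVP in the gas phase. The treatment of the low modes brings a barrier of 44.3 kcal/mol in free energy (low modes after Grimme, 1 atm) above the separated molecules at ωB97M-V/def2-TZVP//B3LYP-D3(BJ)/def2-SVP in the gas phase. With the standard state changed, the harmonic treatment yields a barrier of 41.8 kcal/mol in free energy (harmonic, 1 M) above the separated molecules at ωB97M-V/def2-TZVP//B3LYP-D3(BJ)/def2-SVP in the gas phase. The same standard state with the low modes treated brings a barrier of 42.4 kcal/mol in free energy (low modes after Grimme, 1 M) above the separated molecules at ωB97M-V/def2-TZVP//B3LYP-D3(BJ)/def2-SVP in the gas phase.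

Now the level of theory, with the geometries held. One set of structures, the saddle point and the minima on both sides as optimised at B3LYP-D3(BJ)/def2-SVP, gives a barrier in electronic energy above the separated molecules in the gas phase of 21.6 kcal/mol at B3LYP-D3(BJ)/def2-SVP, 20.2 kcal/mol at B3LYP-D3(BJ)/6-31G(d), 25.3 kcal/mol at B3LYP-D3(BJ)/def2-TZVP, 28.2 kcal/mol at ωB97X-D/def2-TZVP and 27.8 kcal/mol at ωB97M-V/def2-TZVP. Counted against the level of the geometries, from B3LYP-D3(BJ)/def2-SVP to B3LYP-D3(BJ)/6-31G(d)//B3LYP-D3(BJ)/def2-SVP the barrier, counted from the separated molecules, falls by 1.4 kcal/mol; both barriers are in electronic energy in the gas phase. In the second comparison, from B3LYP-D3(BJ)/def2-SVP to B3LYP-D3(BJ)/def2-TZVP//B3LYP-D3(BJ)/def2-SVP the barrier, counted from the separated molecules, rises by 3.7 kcal/mol; both barriers are in electronic energy in the gas phase. In the third comparison, from B3LYP-D3(BJ)/def2-SVP to ωB97X-D/def2-TZVP//B3LYP-D3(BJ)/def2-SVP the barrier, counted from the separated molecules, rises by 6.6 kcal/mol; both barriers are in electronic energy in the gas phase.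

Two continuum solvents remain, each under two models. For the first solvent, going from the gas phase to a conductor-like polarizable continuum model of acetonitrile at B3LYP-D3(BJ)/def2-SVP, in electronic energy, raises the barrier, counted from the separated molecules, by 2.5 kcal/mol, and going from the gas phase to the SMD (solvation model based on density) continuum model of acetonitrile at B3LYP-D3(BJ)/def2-SVP, in electronic energy, raises the barrier, counted from the separated molecules, by 2.0 kcal/mol. For the second solvent, going from the gas phase to a conductor-like polarizable continuum model of toluene at B3LYP-D3(BJ)/def2-SVP, in electronic energy, raises the barrier, counted from the separated molecules, by 1.3 kcal/mol, and going from the gas phase to the SMD (solvation model based on density) continuum model of toluene at B3LYP-D3(BJ)/def2-SVP, in electronic energy, raises the barrier, counted from the separated molecules, by 1.1 kcal/mol.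

Where does the step lead? The product is `F[C:3]1=[CH:8][CH2:4][C@H:7](Cc2ccc(Br)cc2)[O:1][CH2:6]1`, a six-membered ring in which O1 joins C6 and C7, and C3, which carries the fluorine, is double-bonded to C8. The path shows a reaction energy of -24.1 kcal/mol in electronic energy between the minima at the two ends of the path at B3LYP-D3(BJ)/def2-SVP in the gas phase. The step ends with a reaction energy of -25.6 kcal/mol in electronic energy between the minima at the two ends of the path at ωB97M-V/def2-TZVP//B3LYP-D3(BJ)/def2-SVP in the gas phase.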